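The bonds to make and break, named by their atom labels, are read from this reaction: `C[Si:2](C)(C)[C@H:6]1[CH:7]=[CH:4][CH:3]=[C:5]1c1ncco1>>C[Si:2](C)(C)[C@@:5]1(c2ncco2)[CH:6]=[CH:7][CH:4]=[CH:3]1`. As drawn, from left to right, this step is a [1,5]-sigmatropic shift of a silyl group around a cyclopentadiene ring. Si2-C5 has to be made and Si2-C6 has to be broken, and both changes belong to the same step. The reactant is a cyclopentadiene whose five ring carbons run C6, C7, C4, C3, C5 and back to C6. C6 is its one saturated ring carbon. It carries a hydrogen and the trimethylsilyl group, whose silicon is Si2, with three methyl groups on it. C5 carries no hydrogen. It is a doubly bonded ring carbon and bears an oxazole ring, joined through the oxazole carbon that stands between the nitrogen and the oxygen. C3, C4 and C7 each carry one hydrogen. C5 and C6 are ring neighbours, so Si2 ends on the ring carbon next to the one that holds it in the reactant. The ring's double bonds are drawn at C4-C7 and C5-C3, with C3-C4 the single bond between them. C4-C7 drops to a single bond and C5-C3 drops to a single bond, while C6-C7 rises to a double bond and C3-C4 rises to a double bond. The product is a cyclopentadiene too, and its saturated ring carbon is now C5, which bears the trimethylsilyl group and the oxazole ring; C6 keeps its hydrogen as a doubly bonded ring carbon. No bond of the oxazole ring changes, and the three methyl groups stay on Si2. The geometries come from B3LYP-D3(BJ)/def2-SVP; the barriers, electronic energies in the gas phase, count from the reactant at its lowest located minimum. -1.9 kcal/mol: by so much this step's barrier moves from B3LYP/def2-SVP, 18.7 kcal/mol, to B3LYP-D3(BJ)/def2-SVP, 16.8 kcal/mol. Of its class 212 steps are computed alike: for them that move has a median of -0.4 kcal/mol, and eight of ten lie between -1.1 kcal/mol and +0.4 kcal/mol: this step lies under the lower end of that span. The class's median move, -0.4 kcal/mol, is small: what counts on a next step of this class computed alike is the allowance: the barrier at B3LYP/def2-SVP with the median added came within 0.8 kcal/mol of the barrier at B3LYP-D3(BJ)/def2-SVP in eight of ten or more of these steps. For this step the sum did not come within the allowance: 18.3 kcal/mol, 1.5 kcal/mol from its barrier at B3LYP-D3(BJ)/def2-SVP.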